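`CS[C:5](=[S:9])[O:1][CH2:7][CH2:2]c1cccc(F)c1`

As drawn, C5 carries a methylthio group, a double bond to S9 and a single bond to O1. O1 leads on to the methylene carbon C7, and C7 is joined to C2. C2 carries H2 and an aryl ring with fluorine meta to the chain. The step as drawn is `CS[C:5](=[S:9])[O:1][CH2:7][CH2:2]c1cccc(F)c1>>CS[C:5]([SH:9])=[O:1].Fc1cccc([CH:2]=[CH2:7])c1`. The step drawn here, read from left to right, is a Chugaev elimination. In the structures, H2-S9 forms, H2-C2 breaks and C7-O1 breaks. C2-C7 rises to a double bond, O1-C5 rises to a double bond and C5-S9 drops to a single bond. The six atoms S9, H2, C2, C7, O1 and C5 form the ring of the transition state.

A forecast made from these structures alone would run along the following lines. The forecaster pictured a concerted process through a single transition state and expected one smooth stage with no intermediate. The forecaster reasoned that the aryl ring on C2 would acidify H2 and that the methylthio group on C5 would make S9 more nucleophilic. The forecaster expected H2-C2 to change before H2-S9. The forecaster judged the primary C7-O1 bond to be fairly strong and expected a late transition state. The forecaster reasoned that sulfur as the acceptor of H2 would lower the barrier and that the aryl group would lower it further.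

For the path itself, the level is B3LYP-D3(BJ)/def2-SVP in the gas phase and the energies are given in electronic energy, unless something else is named; a barrier is counted from the minimum at the reactant end of the path. Charges are IAO charges and bond orders are Wiberg bond orders in the IAO basis. Watching H2 and O1, one finds that at 2% of the stretch of the path in which the bonds change the electronic energy at B3LYP-D3(BJ)/def2-SVP in the gas phase is 16.0 kcal/mol above the minimum at the reactant end of the path, with H2-S9 at 2.22 Å (bond order 0.05), H2-C2 at 1.10 Å (0.87), C7-O1 at 1.52 Å (0.86). Where does the transition state lie? The transition state lies at 57% of the stretch of the path in which the bonds change. Returning to H2 and O1, one finds that at 57% of the stretch of the path in which the bonds change the electronic energy at B3LYP-D3(BJ)/def2-SVP in the gas phase is 38.5 kcal/mol above the minimum at the reactant end of the path, with H2-S9 at 1.73 Å (bond order 0.38), H2-C2 at 1.29 Å (0.51), C7-O1 at 2.02 Å (0.35). At 57% of that stretch the path is not yet at its end: the energy there lies 31.4 kcal/mol above the minimum at the product end of the path. The whole step shows a 7.1 kcal/mol reaction energy in electronic energy between the minima at the two ends of the path at B3LYP-D3(BJ)/def2-SVP in the gas phase.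

How high is the climb from the reactant end? The climb stands at a 44.1 kcal/mol barrier in electronic energy above the minimum at the reactant end of the path at ωB97M-V/def2-TZVP//B3LYP-D3(BJ)/def2-SVP in the gas phase, beside a 38.5 kcal/mol barrier in electronic energy above the minimum at the reactant end of the path at B3LYP-D3(BJ)/def2-SVP in the gas phase. The blind forecast of 34.0 kcal/mol for the barrier in electronic energy above the minimum at the reactant end of the path at B3LYP-D3(BJ)/def2-SVP in the gas phase lies 4.5 kcal/mol under the calculated value. On the position of the saddle point, the blind forecast that the transition state would be late does not hold: the three forming and breaking bonds have made 49% of their change in bond order at the transition state, on average: by that measure (under 40% early, over 60% late) it is central; where it lies on the way, in per cent of the stretch, is another measure.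

Do H2-C2 and H2-S9 change together or one after the other? H2-C2 reaches half of its change at 58% of the stretch of the path in which the bonds change, and H2-S9 reaches half of its change at 60% of that stretch. The blind forecast that H2-C2 would change before H2-S9 along the path stays open: the calculation does not settle it. For the overall form of the path, the forecast that the path would run in one stage holds: the path has a single stage.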